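Read as drawn, `C[C:10](=[O:8])[C:9](c1ccccn1)=[C:5]=[O:2].C[C:7]#[C:1]C>>C[c:10]1[o:8][c:7](C)[c:1](C)[c:5](=[O:2])[c:9]1-c1ccccn1` carries a methyl group on each alkyne carbon, C1 and C7, and another on the carbonyl carbon C10, while C9, bonded to C10, bears a pyridyl group joined through the ring carbon next to the pyridine nitrogen. The step drawn here, read from left to right, is a [4+2] cycloaddition of an alpha-oxoketene with an alkyne to a 4H-pyran-4-one. In `C[C:10](=[O:8])[C:9](=[C:5]=[O:2])c1ccccn1` an acetyl group and a pyridyl group share the ketene carbon C9, and the ketene runs on from C9 through C5 to O2. The atom C5 bonds only to C9 and O2, and O8 is the carbonyl oxygen on C10. The chain O8, C10, C9, C5 supplies four ring atoms. The alkyne `C[C:7]#[C:1]C` supplies the other two, C7 and C1, and carries no hydrogen on either. Two bonds form: O8-C7 links the carbonyl oxygen to one alkyne carbon, and C5-C1 links the ketene carbon C5 to the other. Within the chain, O8-C10 drops to a single bond, C9-C5 drops to a single bond, and C10-C9 gains double-bond character. C7-C1, a triple bond in the alkyne, is a double bond in the product. The pyridine ring itself has no bond among those that change. The product `C[c:7]1[o:8][c:10](C)[c:9](-c2ccccn2)[c:5](=[O:2])[c:1]1C` has a new six-membered ring with O8 as its one oxygen; C5 is now the ring's ketone carbon and bears O2, C9 keeps the pyridyl group, and C10, C7 and C1 each keep a methyl group.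

Gas phase, electronic energies, barriers from the separated molecules; the geometries come from B3LYP-D3(BJ)/def2-SVP. The barrier of this step: 25.6 kcal/mol at B3LYP/def2-SVP; 17.7 kcal/mol at B3LYP-D3(BJ)/def2-SVP; the move, -7.9 kcal/mol. For that change the class's median is -5.9 kcal/mol over 47 steps computed alike; eight of ten lie between -7.9 kcal/mol and -5.5 kcal/mol; this step lies at the lower edge of that span. Add the class's median to a barrier at B3LYP/def2-SVP: in eight of ten or more of these steps the sum lay within 2.0 kcal/mol of the barrier at B3LYP-D3(BJ)/def2-SVP; on a next step of the class allow for as much. For this step too the sum came within the allowance: 19.7 kcal/mol, 2.0 kcal/mol from its barrier at B3LYP-D3(BJ)/def2-SVP.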